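The bonds to be made and broken are named by the atom labels in `CC(=O)[C:4]#[N+:6][N-:8]C.Br[C:5]#[CH:7]>>CC(=O)[c:4]1[n:6][n:8](C)[cH:7][c:5]1Br`. As drawn, from left to right, this step is a 1,3-dipolar cycloaddition of a nitrile imine to an alkyne. C4-C5 forms between the carbon end of the nitrile imine and one alkyne carbon, and N8-C7 forms between the nitrogen end of the nitrile imine and the other alkyne carbon. The drawing has no bond that breaks. C4-N6 is drawn as a triple bond in the nitrile imine and as a ring bond in the product, and C5-C7 is drawn as a triple bond in the alkyne and as a ring bond in the product. An acetyl group stands on C4, a methyl group on N8, a bromine atom on C5 and a hydrogen atom on C7. The nitrile imine carries a formal positive charge on N6 and a formal negative charge on N8, and the product is drawn free of formal charges. The product ring has five members, in the sequence C4, N6, N8, C7, C5. Every structure stays as optimised in the gas phase; a solvent model changes the energy alone; one level serves throughout, B3LYP-D3(BJ)/def2-SVP, and the energies are electronic; as its zero a barrier has the separated molecules. For this step the calculation gives a barrier of 6.2 kcal/mol in the gas phase and of 7.2 kcal/mol in a conductor-like polarizable continuum model of toluene, a shift of +1.0 kcal/mol with the change of medium. With 341 steps of this class counted, the same change of medium shifts the barrier by +1.2 kcal/mol in the median, and by +0.8 kcal/mol to +1.7 kcal/mol in eight of ten; this step, itself counted, lies within that span. Where a further step of this class comes in, the barrier in the gas phase plus 1.2 kcal/mol serves as the estimate of the one in the conductor-like model of toluene, plus or minus 0.5 kcal/mol, the farthest that the span runs from its median; the margin tells how well the one medium's barrier can stand in for the other's, nothing on the continuum model's accuracy. With this step's own numbers the rule reads 6.2 kcal/mol plus 1.2 kcal/mol, or 7.4 kcal/mol; in the conductor-like model of toluene the calculation finds 7.2 kcal/mol; the gap, 0.2 kcal/mol, lies inside the margin; without the 1.2 kcal/mol of the rule the gap is 1.0 kcal/mol.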